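`COC[C:3](=[CH2:7])[CH2:8][B-:6](F)(F)[N+:9](C)=[CH2:5]`

The ring in which the bonds change has six atoms at the saddle point, C3, C7, C5, N9, B6 and C8, and they come from this reaction: `COC[C:3](=[CH2:7])[CH2:8][B-:6](F)(F)[N+:9](C)=[CH2:5]>>COC[C:3]([CH2:7][CH2:5][N:9](C)[B:6](F)F)=[CH2:8]`. As drawn, from left to right, this step is a transfer of the allyl group from boron to the imine carbon within the adduct of an allylborane with an imine, over a ring of six, giving an aminoborane.

I read the left side the way I read any drawing before making something. Boron B6 is bonded to two fluorines, to the carbon C8 and to the nitrogen N9, and it carries the formal negative charge. N9 carries the formal positive charge, a methyl group and a double bond to the methylene carbon C5. C8 is a methylene joined to C3, and C3 bears the methoxymethyl group and a double bond to the methylene end C7. The drawing asks for one new carbon-carbon bond: C7-C5 forms, and C8-B6 breaks in the same step. On the right side, C7-C3 drops to a single bond, C3-C8 rises to a double bond and N9-C5 drops to a single bond. Boron and nitrogen are drawn there with no formal charge.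

The calculation located the saddle point and the minima on both sides at B3LYP-D3(BJ)/def2-SVP in gas phase. Every other level here is a single point on those structures. How high is the barrier at the level that found them? What does each of the other levels give for it? And how far apart are those numbers?

Energies are given in electronic energy at B3LYP-D3(BJ)/def2-SVP in the gas phase and a barrier is counted from the reactant at its lowest located minimum, unless something else is named. For this step the calculation gives a barrier of 3.9 kcal/mol in electronic energy above the reactant at its lowest located minimum at B3LYP-D3(BJ)/def2-SVP in the gas phase. The first single point returns a barrier of 6.7 kcal/mol in electronic energy above the reactant at its lowest located minimum at M06-2X/6-311+G(d,p)//B3LYP-D3(BJ)/def2-SVP in the gas phase. The second comes out at a barrier of 2.0 kcal/mol in electronic energy above the reactant at its lowest located minimum at PBE0-D3(BJ)/def2-TZVP//B3LYP-D3(BJ)/def2-SVP in the gas phase. The third arrives at a barrier of 6.5 kcal/mol in electronic energy above the reactant at its lowest located minimum at ωB97X-D/def2-TZVP//B3LYP-D3(BJ)/def2-SVP in the gas phase.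

Now the balance between the two ends of the step. The starting structures have a reaction energy that comes to -23.0 kcal/mol in electronic energy between the reactant and the product, each at its lowest located minimum at B3LYP-D3(BJ)/def2-SVP in the gas phase. The first single point has a reaction energy that comes to -22.7 kcal/mol in electronic energy between the reactant and the product, each at its lowest located minimum at M06-2X/6-311+G(d,p)//B3LYP-D3(BJ)/def2-SVP in the gas phase. The second has a reaction energy that comes to -25.1 kcal/mol in electronic energy between the reactant and the product, each at its lowest located minimum at PBE0-D3(BJ)/def2-TZVP//B3LYP-D3(BJ)/def2-SVP in the gas phase. The third has a reaction energy that comes to -25.6 kcal/mol in electronic energy between the reactant and the product, each at its lowest located minimum at ωB97X-D/def2-TZVP//B3LYP-D3(BJ)/def2-SVP in the gas phase.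

That leaves the barrier shifts, taken in the same order as before. With B3LYP-D3(BJ)/def2-SVP as the reference, M06-2X/6-311+G(d,p)//B3LYP-D3(BJ)/def2-SVP gives a barrier, counted from the reactant at its lowest located minimum, that is 2.8 kcal/mol higher, in electronic energy in the gas phase. For the second single point, with B3LYP-D3(BJ)/def2-SVP as the reference, PBE0-D3(BJ)/def2-TZVP//B3LYP-D3(BJ)/def2-SVP gives a barrier, counted from the reactant at its lowest located minimum, that is 1.9 kcal/mol lower, in electronic energy in the gas phase. For the third, with B3LYP-D3(BJ)/def2-SVP as the reference, ωB97X-D/def2-TZVP//B3LYP-D3(BJ)/def2-SVP gives a barrier, counted from the reactant at its lowest located minimum, that is 2.6 kcal/mol higher, in electronic energy in the gas phase.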